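`C/[N:6]=[C:9](C)/[C:3](N)=[CH:2]/O`

Which bonds between N6, C9, C3 and C2 have to be made and broken in `C/[N:6]=[C:9](C)/[C:3](N)=[CH:2]/O>>C[N:6]1[CH:2](O)[C:3](N)=[C:9]1C`?

A carbon-nitrogen bond forms, a carbon-carbon single bond becomes a double bond, a carbon-carbon double bond becomes a single bond and a carbon-nitrogen double bond becomes a single bond: this step and the other members of its class, steps that start from one molecule, taken from a public data set and computed anew, share this pattern of bonds. The sorting looks at the changing bonds and at which of them share an atom, at nothing beyond in the molecule; the members hold up to 9 non-hydrogen atoms.

The reactant is one open-chain molecule, and its four reacting atoms are linked in the order N6, C9, C3, C2. N6 is the nitrogen of the carbon-nitrogen double bond C9-N6, and it bears a methyl group. C9, the carbon of that double bond, bears a second methyl group and is joined to C3 by the single bond C3-C9. C3 bears an amino group and carries the carbon-carbon double bond C3-C2. C2, the other end of the chain, bears a hydroxyl group and one hydrogen. The one bond that has to be made joins the two ends of the chain: C2-N6 forms. No bond has to be broken outright: C3-C2 drops to a single bond, C9-N6 drops to a single bond, and C3-C9 rises to a double bond. The product is a four-membered ring of N6, C2, C3 and C9, in which N6 bears three single bonds and C2 is a saturated carbon holding its hydroxyl group, its hydrogen and two ring bonds.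

In this class one molecule passes through the saddle point; its barriers here are measured from the minimum at the reactant end of the path, at B3LYP-D3(BJ)/def2-SVP, gas phase, on that level's own geometries and harmonic frequencies. The zero-point energy is the vibrational energy left at absolute zero; the saddle point's share less the starting point's is added to the electronic barrier. -0.9 kcal/mol: that is the correction of this step, whose barrier is 36.4 kcal/mol in electronic energy and 35.5 kcal/mol with zero-point energy. In the 212 steps counted for this class the median correction is -1.3 kcal/mol, four in five from -2.0 kcal/mol to -0.8 kcal/mol; this step's correction lies inside that range. With 1.3 kcal/mol taken off, the electronic barrier met the barrier with zero-point energy within 0.7 kcal/mol in at least four of five counted steps; the same serves for a further step of the class. Tried on this step: 36.4 kcal/mol with 1.3 kcal/mol taken off comes to 35.1 kcal/mol; the calculation gives 35.5 kcal/mol: 0.4 kcal/mol off, inside the margin.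

How often such an estimate holds was counted on some computed cases of the class; for further cases it may hold less often.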